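`CC(C)(C)[C:1]#[N+:9][CH2-:3].CO[C:7]#[CH:4]>>CO[C:7]1=[CH:4][CH2:3][N:9]=[C:1]1C(C)(C)C`

`CC[C:1]#[N+:9][CH2-:3].CO[C:7]#[CH:4]>>CC[C:1]1=[N:9][CH2:3][CH:4]=[C:7]1OC`

One class holds both reactions shown: taken from left to right as drawn, either one is a 1,3-dipolar cycloaddition of a nitrile ylide to an alkyne.

The single change between the two structures is the group on C1: a tert-butyl group in the tert-butyl member, an ethyl group in the ethyl member. On the left-hand side of each reaction stand two molecules. One is a nitrile ylide, in which C1 is triple-bonded to the positively charged N9, and N9 carries the methylene carbon C3 with its negative formal charge. The other is methoxyacetylene, with a hydrogen on the terminal carbon C4 and the methoxy group on C7. On the right-hand side stands one molecule, a ring of five atoms running C1, N9, C3, C4, C7 and carrying no formal charges. Two bonds form in both reactions: C1-C7 at one end of the ylide, C3-C4 at the other. No connection between atoms is lost. The triple bond C7-C4 is a double bond on the right-hand side, and the carbon-nitrogen triple bond at C1 is a double bond there. The changed group is bonded directly to C1 on both sides, an atom that takes on the new bond C1-C7 and gives up one bond to N9.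

One definition serves both members: right-hand side less left-hand side, taken between the separate, relaxed molecules of the two sides; the structures of reactants and products were optimised once, at B3LYP-D3(BJ)/def2-SVP, and their harmonic frequencies come from that level too; reaction energies are ranked with their signs, the more negative being the lower, and not ranked at 1.0 kcal/mol or less apart; the reaction energies compared come from the single level B3LYP-D3(BJ)/def2-SVP, for the gas phase; the conditions behind a free energy are an ideal gas at 1 atm for each molecule, and 298.15 K; a product that is one molecule has less free motion than the two reactants had, and only the free energy counts that loss of entropy.

The tert-butyl member's reaction energy in electronic energy amounts to -103.6 kcal/mol, the ethyl member's to -103.6 kcal/mol; the two are the same to the tenth: too close to call.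

The tert-butyl member has a reaction energy of -82.2 kcal/mol in free energy, the ethyl member one of -84.0 kcal/mol: a difference of 1.8 kcal/mol, and the ethyl member lies lower.

The ethyl member's reaction energy less the tert-butyl member's equals the energy of an exchange on paper, in which the ethyl member's reaction runs forwards and the tert-butyl member's backwards.

On going from electronic energy to free energy the reaction energy of the tert-butyl member shifts by +21.4 kcal/mol, the one of the ethyl member by +19.6 kcal/mol; that takes the difference from 0.0 kcal/mol to -1.8 kcal/mol: a change of 1.8 kcal/mol.

In this class, where 330 pairs of 305 reactions are counted, the median sizes are 19.2 kcal/mol for the shift of a reaction energy and 0.4 kcal/mol for the change of a difference; in eight pairs out of ten the change stays at 0.8 kcal/mol or less; a lower member can be named in electronic energy in 193 pairs: in free energy the same member is lower in 169, the other in none, and the call is too close in 24; this pair was itself counted for the class.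

Given a further pair from this class, estimate the difference in free energy by the one in electronic energy; eight times out of ten the two lie within 0.8 kcal/mol; the ranking is kept in 169 of 193 ranked pairs; single reaction energies are shifted at least twice as much, 19.2 kcal/mol against 0.4 kcal/mol in the median; the counts compare one setting with the other and give no verdict on the harmonic treatment.

Carried over unchanged, this pair's difference would be off by 1.8 kcal/mol, outside the 0.8 kcal/mol allowed; the call is too close in electronic energy; in free energy the lower reaction energy belongs to the ethyl member.

How often such an estimate holds was counted on some computed cases of the class; for further cases it may hold less often.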